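Look first at what sits on the reacting atoms in `CO[C:3]([O:7][C@H:1](Cl)[CH:5]=[CH2:2])=[CH2:4]`. C3 carries a methoxy group and the methylene end C4. O7 links C3 to C1. C1 bears the chlorine and is joined to C5, whose partner is the terminal methylene C2. Which bonds must change to reach `CO[C:3](=[O:7])[CH2:4][CH2:2]/[CH:5]=[CH:1]\Cl`? C4-C2 forms and O7-C1 breaks. C3-O7 rises to a double bond, and so does C1-C5. C4-C3 drops to a single bond, as does C5-C2. At the transition state the reacting atoms form a ring of six atoms, in a boat shape.

What would you expect for the height of the climb? The forecaster reasoned that the methoxy group on C3 should push electron density toward C4 and steady positive character at C3. It thought that the chlorine on C1 should steady partial positive charge where the bond to oxygen breaks, so that the climb would be eased against an unsubstituted parent. The forecaster argued that the boat would suffer eclipsing and poorer overlap, so that it should cost extra against a chair. For the reaction energy, the forecaster reasoned that a strong carbonyl and a new carbon-carbon single bond would replace weaker bonds, and that the energy-rich reactant should release energy generously.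

Now you need a convention: unless something else is named, an energy here is an electronic energy at ωB97M-V/def2-TZVP on geometries from B3LYP-D3(BJ)/def2-SVP in the gas phase, and a barrier is counted from the reactant at its lowest located minimum. The calculation finds a barrier of 30.9 kcal/mol in electronic energy above the reactant at its lowest located minimum at ωB97M-V/def2-TZVP//B3LYP-D3(BJ)/def2-SVP in the gas phase. On the height of this saddle point, the blind forecast of 28.0 kcal/mol for the barrier in electronic energy above the reactant at its lowest located minimum at ωB97M-V/def2-TZVP//B3LYP-D3(BJ)/def2-SVP in the gas phase came out 2.9 kcal/mol too low. The blind forecast of -26.0 kcal/mol for the reaction energy in electronic energy between the separate, relaxed molecules of the two sides at ωB97M-V/def2-TZVP//B3LYP-D3(BJ)/def2-SVP in the gas phase came out 9.8 kcal/mol too high.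

Is that one number the barrier? It is one way of quoting it. With vibrations included, going from electronic energy to electronic energy with zero-point energy at B3LYP-D3(BJ)/def2-SVP in the gas phase lowers the barrier, counted from the reactant at its lowest located minimum, by 1.5 kcal/mol. One kind of energy further, going from electronic energy to enthalpy at B3LYP-D3(BJ)/def2-SVP in the gas phase lowers the barrier, counted from the reactant at its lowest located minimum, by 1.8 kcal/mol. Next comes a barrier of 30.3 kcal/mol in free energy (harmonic, 1 atm) above the reactant at its lowest located minimum at ωB97M-V/def2-TZVP//B3LYP-D3(BJ)/def2-SVP in the gas phase. What is the treatment of low modes after Grimme? Each vibration's entropy is placed between that of a harmonic oscillator and that of a free rotor, closer to the rotor the softer the vibration is, while zero-point energy and enthalpy stay harmonic. With that treatment the same saddle point has a barrier of 29.8 kcal/mol in free energy (low modes after Grimme, 1 atm) above the reactant at its lowest located minimum at ωB97M-V/def2-TZVP//B3LYP-D3(BJ)/def2-SVP in the gas phase. And the standard state? There you find a barrier of 29.8 kcal/mol in free energy (low modes after Grimme, 1 M) above the reactant at its lowest located minimum at ωB97M-V/def2-TZVP//B3LYP-D3(BJ)/def2-SVP in the gas phase.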